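Look at what sits on the reacting atoms in `[CH2:3]=[C:1](n1ccnc1)c1cc(cc(Cl)c1OCc1ccsc1)Cl.[C:5](F)(F)F>>c1(c(cc(Cl)cc1[C:1](n1cncc1)[CH2:3][C:5](F)(F)F)Cl)OCc1cscc1`. C1 carries an imidazole ring, bonded through one of its nitrogens, and a benzene ring with two chlorines. On the ring carbon next to the one bonded to C1 stands an ether oxygen, and a methylene links that oxygen to a thiophene. C3 carries two hydrogens and nothing else besides C1. C5 carries three fluorines and the unpaired electron. In the product, C3-C5 is a new bond, C3-C1 becomes single, and the unpaired electron sits on C1. No bond breaks. In kind, the step is an addition of a carbon radical to the methylene carbon of a vinyl arene.

What stays open are distances and energies. How far apart are C3 and C5 at the saddle? Does C3-C1 there look like the double bond of the substrate or the single bond of the product?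

The substrate has C3-C1 at 1.33 Å in the path's first minimum. The transition state shows C3-C5 of length 2.53 Å at the transition state and C3-C1 measuring 1.34 Å at the saddle point. The product has C3-C5 of length 1.52 Å at the product end of the path and C3-C1 measuring 1.49 Å at the product end of the path.

Now the cost of getting there, and what the step gives back. For the energies, gas-phase free energy (low modes after Grimme, at 298 K and 1 atm) is meant, measured from the complex of the two partners. OrbMol v2 (a neural network potential) provided both energies and geometries. How high is the barrier for the trifluoromethyl radical to bond to C3? The computation gives a 2.0 kcal/mol barrier. And what is the balance of the whole step? Here it comes to a -40.3 kcal/mol reaction energy, between the path's two minima. The barrier starts from one conformer and arrangement of the partners, and a lower one is not ruled out. The potential approximates ωB97M-V/def2-TZVPD.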